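Two bonds have to be made in `O=C(C(F)(F)F)/[CH:7]=[S+:1]/[O-:4].c1cncc(C[C:6]#[CH:9])c1>>O=C(C(F)(F)F)[C@@H:7]1[S:1][O:4][CH:9]=[C:6]1Cc1cccnc1`: C7-C6 and O4-C9. Nothing on the drawing breaks. C7-S1 drops to a single bond. C6-C9 starts as a triple bond and stands as a double bond in the product. I walk round the new ring and count C7, S1, O4, C9 and C6, five atoms. C7 carries the carbonyl group with its trifluoromethyl group. C6 carries the methylene group that leads to the pyridine ring. C9 carries a hydrogen. That settles the bookkeeping, and I move on. The step drawn here, read from left to right, is a 1,3-dipolar cycloaddition of a sulfine (a thiocarbonyl oxide) to an alkyne. This sulfine has two forms, and this step starts from the one with the larger group on carbon across from the oxygen; its barrier and reaction energy count from that form alone.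

Now the level. The saddle point and the minima on both sides were optimised at B3LYP-D3(BJ)/def2-SVP. Every other level I take up is a single point on those geometries. At the saddle point, the reacting atoms form a ring of five atoms. I write down what is open. How high is the barrier? How much energy does the whole step release? How far do these numbers differ from one level to the next? I take the geometry's own level as my starting point. Unless something else is named, barriers are counted from the separated molecules and given in electronic energy, in the gas phase, at B3LYP-D3(BJ)/def2-SVP.

The calculation finds an 8.3 kcal/mol barrier in electronic energy above the separated molecules at B3LYP-D3(BJ)/def2-SVP in the gas phase. For the whole step I note a reaction energy that comes to -65.1 kcal/mol in electronic energy between the separate, relaxed molecules of the two sides at B3LYP-D3(BJ)/def2-SVP in the gas phase.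

I turn to the Minnesota level now. What does the saddle point cost there? On those same geometries I read a 21.1 kcal/mol barrier in electronic energy above the separated molecules at M06-2X/def2-TZVP//B3LYP-D3(BJ)/def2-SVP in the gas phase. The two sides of the step stand apart by a reaction energy that comes to -52.4 kcal/mol in electronic energy between the separate, relaxed molecules of the two sides at M06-2X/def2-TZVP//B3LYP-D3(BJ)/def2-SVP in the gas phase. Set against B3LYP-D3(BJ)/def2-SVP, M06-2X/def2-TZVP//B3LYP-D3(BJ)/def2-SVP raises the barrier, counted from the separated molecules, by 12.8 kcal/mol; both barriers are in electronic energy in the gas phase.

I keep going with the same geometries and take the next level. Here I get a 21.1 kcal/mol barrier in electronic energy above the separated molecules at ωB97M-V/def2-TZVP//B3LYP-D3(BJ)/def2-SVP in the gas phase. I add a reaction energy that comes to -53.3 kcal/mol in electronic energy between the separate, relaxed molecules of the two sides at ωB97M-V/def2-TZVP//B3LYP-D3(BJ)/def2-SVP in the gas phase. Set against B3LYP-D3(BJ)/def2-SVP, ωB97M-V/def2-TZVP//B3LYP-D3(BJ)/def2-SVP raises the barrier, counted from the separated molecules, by 12.8 kcal/mol; both barriers are in electronic energy in the gas phase.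

One level remains, and I treat it the same way. On the same geometries I now have a 24.4 kcal/mol barrier in electronic energy above the separated molecules at ωB97X-D/def2-TZVP//B3LYP-D3(BJ)/def2-SVP in the gas phase. Beside it I place a reaction energy that comes to -50.4 kcal/mol in electronic energy between the separate, relaxed molecules of the two sides at ωB97X-D/def2-TZVP//B3LYP-D3(BJ)/def2-SVP in the gas phase. Set against B3LYP-D3(BJ)/def2-SVP, ωB97X-D/def2-TZVP//B3LYP-D3(BJ)/def2-SVP raises the barrier, counted from the separated molecules, by 16.1 kcal/mol; both barriers are in electronic energy in the gas phase.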